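`c1c(-c2[nH]c3cc(F)c(Sc4ccccc4)cc3c(=O)[c:7]2[O-:8])cccc1.C[CH2:6][Br:3]`

At the saddle point, how much of a bond does O8 have to C6, and how much does C6 keep to Br3? Here is the step as drawn: `c1c(-c2[nH]c3cc(F)c(Sc4ccccc4)cc3c(=O)[c:7]2[O-:8])cccc1.C[CH2:6][Br:3]>>c1c(cccc1)-c1[c:7](c(c2c(cc(c(c2)Sc2ccccc2)F)[nH]1)=O)[O:8][CH2:6]C.[Br-:3]`. In kind, the step is a halide displacement at carbon by an aryloxide.

One bond forms, O8-C6, and one breaks, C6-Br3. O8 carries the formal negative charge of the substrate and sits on C7, a ring carbon flanked by the ring carbonyl carbon and by the carbon that bears the phenyl group. C6 is the methylene carbon of the bromoethane, with a methyl group, two hydrogens and Br3 on it. In the product O8 bridges C6 and C7, and Br3 stands alone as bromide. What do the two distances look like at the transition state? Which partner gives up charge there? And how high does the barrier lie?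

For the bond that must break, the computation returns C6-Br3 measuring 1.97 Å at the start of the path. For the bond that must form, the optimised structure on the product side has O8-C6 of length 1.43 Å at the path's product end. The saddle point shows 2.04 Å for O8-C6 and 2.47 Å for C6-Br3 in the transition state. How do the three reacting atoms line up? The saddle point has O8-C6-Br3 at 166° in the transition structure.

A word on terms: bond orders (Wiberg) and charges come from GFN2-xTB. Our opening question now has its answer, with O8-C6 with a bond order of 0.30 at the transition state and C6-Br3 with a bond order of 0.51. What of the bond that joins O8 to the ring? The same structure has C7-O8 with a bond order of 1.33.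

Which partner gives electrons? The substrate has given up charge at the saddle point, and the bromoethane has taken up charge at the transition state.

Now the height. For the energies, barriers start from the complex of the two partners, as gas-phase electronic energy, if nothing else is said. Both geometries and energies stem from a neural network potential named OrbMol v2. In the calculation this step has a 16.6 kcal/mol barrier. One starting conformer lies behind the barrier. The potential aims to copy ωB97M-V in def2-TZVPD.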